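`C[C:1]1=[CH:8][CH:9]=[C:3](c2ccccc2Cl)[CH2:5][S:4](=O)(=O)[CH2:10]1>>C[C:1](/[CH:8]=[CH:9]\[C:3](c1ccccc1Cl)=[CH2:5])=[CH2:10].O=[S:4]=O`

`C[C:1]1=[CH:8][CH:9]=[C:3](c2cc(F)cc(F)c2)[CH2:5][S:4](=O)(=O)[CH2:10]1>>C[C:1](/[CH:8]=[CH:9]\[C:3](c1cc(F)cc(F)c1)=[CH2:5])=[CH2:10].O=[S:4]=O`

The two reactions shown share their class: either one, taken from left to right as drawn, is a cheletropic loss of sulfur dioxide from a 2,7-dihydrothiepine 1,1-dioxide to a hexa-1,3,5-triene whose middle double bond is cis along the chain.

The one change: the aryl group on C3, which is 2-chlorophenyl in the 2-chlorophenyl member and 3,5-difluorophenyl in the 3,5-difluorophenyl member. Everything about the reacting atoms goes for both reactions, so I note it once. Left-hand side: one molecule, a seven-membered ring with a sulfonyl sulfur as one of its ring atoms. Right-hand side: two molecules, an open-chain triene and sulfur dioxide. C5-S4 and C10-S4 are gone on the right; these two bonds are what tie the sulfur into the ring, so the ring opens at that sulfur. No new link between atoms appears, and the remaining changes are in where the double bonds stand. C5-C3 rises to a double bond, C1-C10 rises to a double bond, and C9-C8 rises to a double bond. C3-C9 drops to a single bond, and C8-C1 drops to a single bond. C5 and C10 are ring methylene carbons bound to sulfur on the left and the two methylene ends of the chain on the right. Where the group sits: on the left it is on C3, itself an atom whose bonds change and the neighbour of C5. On the right it is on that same C3, now an inner chain carbon double-bonded to the C5 end. Within the group, the chlorine stands ortho to the bond to C3, and the two fluorines stand meta to it, further off from C3.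

What is compared throughout is the electronic reaction energy at B3LYP-D3(BJ)/def2-SVP; lower means more negative or less positive, and a lower member is named only where the two differ by more than 1.0 kcal/mol; both reaction energies are defined alike: the difference between the separate, relaxed molecules of the two sides, with the left-hand side subtracted; reactants and products keep their gas-phase structures, and the solvent model is applied to these in a single-point calculation.

In the gas phase the reaction energy of the 2-chlorophenyl member is 19.0 kcal/mol and that of the 3,5-difluorophenyl member 22.1 kcal/mol; the difference comes to 3.1 kcal/mol, and the lower value belongs to the 2-chlorophenyl member.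

The reaction energies in a conductor-like polarizable continuum model of toluene are 20.6 kcal/mol (the 2-chlorophenyl member) and 23.5 kcal/mol (the 3,5-difluorophenyl member); the 2-chlorophenyl member's reaction energy is the lower of the two, by 2.9 kcal/mol.

The difference, the 3,5-difluorophenyl member's reaction energy less the 2-chlorophenyl member's, is itself a reaction energy: that of a formal exchange, the 3,5-difluorophenyl member's reaction run forwards and the 2-chlorophenyl member's run backwards.

Putting the conductor-like model of toluene in place of the gas phase shifts the 2-chlorophenyl member's reaction energy by +1.6 kcal/mol and the 3,5-difluorophenyl member's by +1.4 kcal/mol; the difference was +3.1 kcal/mol and becomes +2.9 kcal/mol: a change of 0.2 kcal/mol.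

Within the class (128 counted pairs from 92 reactions), signs aside, the median is 1.6 kcal/mol for a reaction energy's shift and 0.2 kcal/mol for a difference's change, and 0.4 kcal/mol bounds the change in eight pairs out of ten; 82 pairs can be ranked in the gas phase, and in the conductor-like model of toluene the ranking is unchanged in 75, reversed in none and lost, as too close, in 7; that count includes this pair.

Given a further pair from this class, no correction is applied: the difference in the gas phase is taken over in the conductor-like model of toluene, and eight times out of ten that misses by 0.4 kcal/mol or less; the lower member stays the lower in 75 of 82 pairs that can be ranked; the 0.2 kcal/mol of a difference compares with 1.6 kcal/mol for a reaction energy on its own: at least double; the accuracy of the continuum model is not what these counts test.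

Carried over unchanged, this pair's difference would be off by 0.2 kcal/mol, within the 0.4 kcal/mol allowed; the ranking is the same both times: the 2-chlorophenyl member lies lower in the gas phase and in the conductor-like model of toluene.

How often such an estimate holds was counted on some computed cases of the class; for further cases it may hold less often.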